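The groups on the reacting atoms can be read off the reaction as drawn, `C[CH-:9]/[NH+:7]=[N:3]/O.[CH4:6]>>C[CH:9]([NH:7][NH:3]O)[CH3:6]`. This step is classed by the bonds that change in it: a carbon-carbon bond forms, a hydrogen-nitrogen bond forms, a carbon-hydrogen bond breaks and a nitrogen-nitrogen double bond becomes a single bond; the other members are steps that start from two molecules, taken from a public data set and computed anew, that share this pattern. Of a structure only the changing bonds, and which of them have an atom in common, decide on membership; 9 non-hydrogen atoms is the largest member's size. The reactant `C[CH-:9]/[NH+:7]=[N:3]/O` is an open chain of five non-hydrogen atoms. In it, C9 carries a methyl group, one hydrogen and a formal negative charge. C9 is bonded to N7, which carries one hydrogen and a formal positive charge, so the chain is neutral overall. N7 is doubly bonded to N3, and N3 carries a hydroxyl group and no hydrogen. The partner `[CH4:6]` is methane: C6 carries H6 and three other hydrogens. C9 and N3, the two atoms that take up new bonds, are both bonded to N7. Two bonds form and one breaks: C9-C6 forms between the negatively charged carbon and the methane carbon, N3-H6 forms at the nitrogen that bears the hydroxyl group, and C6-H6 breaks. H6 thus passes from carbon to nitrogen, and the methyl group of C6 ends on C9. In the product `C[CH:9]([CH3:6])[NH:7][NH:3]O`, the formal charges have gone from C9 and N7, C9 bears two methyl groups along with its hydrogen and N7, and N3 bears the former H6 along with the hydroxyl group and N7. On geometries from B3LYP-D3(BJ)/def2-SVP throughout: electronic energies in the gas phase, with barriers from the separated molecules. This step's barrier is 45.9 kcal/mol at B3LYP/def2-SVP and 41.5 kcal/mol at B3LYP-D3(BJ)/def2-SVP: it moves by -4.4 kcal/mol. Its class, 44 steps computed alike, has a median of -5.6 kcal/mol for that change, with eight of ten from -6.8 kcal/mol to -4.4 kcal/mol: this step lies at the upper edge of that span. Take the barrier at B3LYP/def2-SVP of a next step computed alike and add the median of its class; the barrier at B3LYP-D3(BJ)/def2-SVP should lie within 1.2 kcal/mol of that: of the steps counted, eight of ten or more bear that out. With nothing added this step's barriers at B3LYP/def2-SVP and at B3LYP-D3(BJ)/def2-SVP lie 4.4 kcal/mol apart; once the median is added the distance is 1.2 kcal/mol (the sum: 40.3 kcal/mol): within the allowance. The 44 steps counted include this step.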